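I start with the drawing: `[CH:5]#[N+:9][S-:8].C/[CH:6]=[N:7]/c1ccc(Cl)cc1>>C[C@H:6]1[CH:5]=[N:9][S:8][N:7]1c1ccc(Cl)cc1`. I go through the reacting atoms one at a time. C5 carries one hydrogen and is bonded to N9. N9 carries the formal positive charge, and S8 at the end of the chain carries the formal negative charge. On the other partner, C6 bears a methyl group and one hydrogen. N7 bears a benzene ring with chlorine para to the nitrogen.

Now I work out what has to change. C5 joins C6, and S8 joins N7. So two bonds form, C5-C6 and S8-N7. C6-N7 drops to a single bond. C5-N9 is drawn triple on the left and double on the right. The product is a five-membered ring of C5, N9, S8, N7 and C6.

The step drawn here, read from left to right, is a 1,3-dipolar cycloaddition of a nitrile sulfide to an imine. This way round is computed here as a rival to the other one; whether partners of these two kinds take it in an experiment is not said here.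

I fix the structures next. The saddle point and the minima on both sides were optimised at B3LYP-D3(BJ)/def2-SVP, and every other level is a single point on those geometries. How high is the barrier at the level of the geometry? What do the other two levels give? What happens to the reaction energy? Which way does each shift go, and by how much?

I settle the terms now: the level is B3LYP-D3(BJ)/def2-SVP in the gas phase and the energies are given in electronic energy, unless something else is named; a barrier is counted from the separated molecules.

I begin with the level of the geometry, where the calculation yields a barrier in electronic energy above the separated molecules at B3LYP-D3(BJ)/def2-SVP in the gas phase that comes to 9.3 kcal/mol. I turn to the next level and find a barrier in electronic energy above the separated molecules at ωB97X-D/6-311+G(d,p)//B3LYP-D3(BJ)/def2-SVP in the gas phase that comes to 16.3 kcal/mol. The remaining level gives a barrier in electronic energy above the separated molecules at ωB97X-D/def2-TZVP//B3LYP-D3(BJ)/def2-SVP in the gas phase that comes to 17.3 kcal/mol.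

Now I look at the two ends of the step, the ring against the separated reactants. I start again at the level of the geometry and get a reaction energy in electronic energy between the separate, relaxed molecules of the two sides at B3LYP-D3(BJ)/def2-SVP in the gas phase that comes to -28.1 kcal/mol. Next I note a reaction energy in electronic energy between the separate, relaxed molecules of the two sides at ωB97X-D/6-311+G(d,p)//B3LYP-D3(BJ)/def2-SVP in the gas phase that comes to -30.0 kcal/mol. The third entry is a reaction energy in electronic energy between the separate, relaxed molecules of the two sides at ωB97X-D/def2-TZVP//B3LYP-D3(BJ)/def2-SVP in the gas phase that comes to -32.1 kcal/mol.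

That leaves the shifts, and I keep the same order of levels. In electronic energy in the gas phase, the change from B3LYP-D3(BJ)/def2-SVP to ωB97X-D/6-311+G(d,p)//B3LYP-D3(BJ)/def2-SVP raises the barrier, counted from the separated molecules, by 7.0 kcal/mol. In electronic energy in the gas phase, the change from B3LYP-D3(BJ)/def2-SVP to ωB97X-D/def2-TZVP//B3LYP-D3(BJ)/def2-SVP raises the barrier, counted from the separated molecules, by 8.0 kcal/mol.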